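Student: In `N[C@@H](C=O)[C@@H](O)C=O`, how do the two aldehyde carbons end up joined to each other, and where on the way does the energy peak?

Tutor: Start with what is drawn. With labels the reactant is `N[C@@H:5]([CH:4]=O)[C@@H:9](O)[CH:6]=O`. The four reacting atoms are all carbons and make a chain: C4, C5, C9, C6. C4 and C6 are the carbons of the two aldehyde groups at the ends. C5 carries the amino group, and C9 carries the hydroxyl group. The products are `N/[CH:5]=[CH:9]/O` and `O=[CH:6][CH:4]=O`. Reading one side against the other, C6-C4 forms, C9-C6 breaks and C5-C4 breaks. C9-C5 rises to a double bond. At the transition state the reacting atoms form a ring of four atoms.

What would one expect from that alone? A forecaster who saw only the structures reasoned that a ring of four carbons should allow poor orbital overlap. It also reasoned that the new bond would have to join two electrophilic carbons, so the barrier was expected to be costly, with the two substituents expected to ease it somewhat. On the sequence, the forecaster argued that stretching the bond from C5 to its aldehyde carbon would put positive character on C5, which the nitrogen lone pair should stabilise. The hydroxyl group on C9 was expected to do the same job less well, so the forecaster expected C5-C4 to go before C9-C6. With one cleavage expected to dominate before the other changes, the forecaster pictured a path in two stages through one transition state. It reasoned too that the reorganisation would have to go a long way before the products' conjugation could pay anything back, so the transition state should be late.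

Now walk the path itself. Two conventions come with it. For the energies, unless something else is named, an energy here is an electronic energy at B3LYP-D3(BJ)/def2-SVP in the gas phase, and a barrier is counted from the minimum at the reactant end of the path. For the bonds, the bond orders are of Wiberg's kind, in the IAO basis and the charges are IAO charges.

Look at the start of the stretch and compare the two bonds that are to break with the gap between the aldehyde carbons: at 3% of the stretch of the path in which the bonds change the electronic energy at B3LYP-D3(BJ)/def2-SVP in the gas phase is 21.4 kcal/mol above the minimum at the reactant end of the path, with C6-C4 at 2.33 Å (bond order 0.05), C9-C6 at 1.70 Å (0.86), C5-C4 at 1.50 Å (0.97).

The next thing to ask is how the three changes are spread along the stretch. C9-C6 is half changed at 36% of the stretch of the path in which the bonds change. Then C6-C4 is half changed at 54% of that stretch, and C5-C4 is half changed at 71% of that stretch. On the two breaking bonds, the blind forecast that C5-C4 would change before C9-C6 along the path does not hold: along the path C5-C4 lags behind C9-C6. As for the number of stages, the forecast that the path would run in two stages does not hold: along the path the bonds change in one stage.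

Where is the top? The transition state lies at 58% of the stretch of the path in which the bonds change. The blind forecast that the transition state would be late does not hold: judged by how far the bond changes have come, the transition state is central.

How high is it? The climb along this path comes out as a 66.7 kcal/mol barrier in electronic energy above the minimum at the reactant end of the path at B3LYP-D3(BJ)/def2-SVP in the gas phase. A single-point energy on the same geometries yields a 70.9 kcal/mol barrier in electronic energy above the minimum at the reactant end of the path at ωB97M-V/def2-TZVP//B3LYP-D3(BJ)/def2-SVP in the gas phase. Concerning the height, the blind forecast of 55.0 kcal/mol for the barrier in electronic energy above the minimum at the reactant end of the path at B3LYP-D3(BJ)/def2-SVP in the gas phase came out 11.7 kcal/mol too low.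

Finally, go to the product end of the stretch and look at the same three distances once again: at 96% of the stretch of the path in which the bonds change the electronic energy at B3LYP-D3(BJ)/def2-SVP in the gas phase is 39.2 kcal/mol above the minimum at the reactant end of the path, with C6-C4 at 1.55 Å (bond order 0.93), C9-C6 at 2.46 Å (0.05), C5-C4 at 2.16 Å (0.20).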